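Bonds to make and break, by label, in `C[CH:7]([NH2:8])[C:3](C)(N)[CH:9]=O>>C/[CH:7]=[C:3](/C)N.O=[CH:9][NH2:8]`: N8-C9 is made, C3-C9 and C7-N8 are broken, and C3-C7 rises to a double bond. A carbon-nitrogen bond forms, a carbon-carbon bond breaks, a carbon-nitrogen bond breaks and a carbon-carbon single bond becomes a double bond: this step and the other members of its class, steps that start from one molecule, taken from two public data sets and computed anew, share this pattern of bonds. Membership goes by the changing bonds and by which of them share an atom, not by what else the molecule bears; the largest member has 10 non-hydrogen atoms.

The reactant is one open-chain molecule, an aldehyde with an amino group on each of two neighbouring carbons. C9 is the aldehyde carbon: it carries the oxygen by a double bond, one hydrogen, and C3 as its carbon neighbour. C3 bears no hydrogen; its four neighbours are C9, C7, a methyl group and an amino group. C7 bears a methyl group, one hydrogen and the amino group whose nitrogen is N8. At the saddle point the reacting atoms C3, C7, N8 and C9 form a ring of four atoms. Two molecules come out of the step. One is formamide, `[NH2:8][CH:9]=O`: new in it is the N8-C9 bond, and C9 now bears the oxygen, one hydrogen and N8. The other is the enamine `C/[CH:7]=[C:3](/C)N`: new in it is the C3-C7 double bond, with a methyl group and an amino group on C3, and a methyl group and one hydrogen on C7.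

B3LYP-D3(BJ)/def2-SVP, gas phase, for energies, geometries and harmonic frequencies alike; in this class one molecule passes through the saddle point, and both barriers count from the minimum at the reactant end of the path. A barrier with zero-point energy is the electronic barrier plus the change in the energy that vibrations retain at absolute zero. This step's barrier goes from 53.8 kcal/mol in electronic energy to 52.1 kcal/mol with zero-point energy: by -1.7 kcal/mol. 387 steps counted for the class: a median correction of -2.6 kcal/mol, four in five between -3.4 kcal/mol and -1.6 kcal/mol; this step's correction lies inside that range. A margin of 1.0 kcal/mol around the electronic barrier less 2.6 kcal/mol took in at least four in five of these steps: keep it for a further step. Here: 51.2 kcal/mol with the median correction, 52.1 kcal/mol by the calculation: 0.9 kcal/mol apart, inside the margin.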